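Student: What happens when `[cH:5]1[n:4][n:3][c:8](C2CCCC2)[n:1][n:10]1` meets `[CH:11]#[C:7]C`, and how high is the barrier?

Tutor: Start with what is drawn. The first molecule is a six-membered ring with four nitrogens. In that ring C8 carries the cyclopentyl group and C5 carries a hydrogen, with N3 and N4 on one side between them and N1 and N10 on the other. In the alkyne, C7 carries the methyl group and C11 carries a hydrogen. Here is the step with its labels: `C1CCC([c:8]2[n:3][n:4][cH:5][n:10][n:1]2)C1.C[C:7]#[CH:11]>>C[C:7]1=[CH:11][C@@H:5]2[N:4]=[N:3][C@@:8]1(C1CCCC1)[N:1]=[N:10]2`. As drawn, from left to right, this step is a Diels-Alder reaction of an azine with an alkyne. Two bonds form, C5-C11 and C8-C7. In the drawn product, C11-C7, N4-N3 and N10-N1 are double bonds.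

What might one foresee from these structures alone? The forecaster reasoned that both new carbon-carbon bonds would form through a single transition state. It expected the methyl group on C7 to push electron density toward C11 and make C11 the more nucleophilic end. The forecaster reasoned that C5 with its hydrogen should be the more electrophilic ring carbon. The forecaster concluded that C5-C11 should form ahead of C8-C7. That lag should stay small enough for a single stage, with no hidden intermediate. The forecaster argued that an unactivated alkyne should be a reluctant partner and that the cyclopentyl group should slightly reduce the electron deficiency of the ring. The forecaster inferred its barrier from these two points. The forecaster judged that the transition state should be central.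

Now to the calculation, and two conventions for what comes next. Unless something else is named, barriers are counted from the complex of the two partners and given in electronic energy, in the gas phase, at B3LYP-D3(BJ)/def2-SVP. By bond order is meant the Wiberg bond order in the IAO basis.

Watch the atom pairs C5 with C11 and C8 with C7: at 24% of the stretch of the path in which the bonds change, the electronic energy at B3LYP-D3(BJ)/def2-SVP in the gas phase is 19.1 kcal/mol above the complex of the two partners, with C5-C11 at 2.24 Å (bond order 0.19), C8-C7 at 2.53 Å (0.13).

Where does the transition state lie? 39% of the stretch of the path in which the bonds change lies before the transition state.

What do C5-C11 and C8-C7 look like at that place? At 39% of the stretch of the path in which the bonds change, the electronic energy at B3LYP-D3(BJ)/def2-SVP in the gas phase is 22.2 kcal/mol above the complex of the two partners, with C5-C11 at 2.04 Å (bond order 0.39), C8-C7 at 2.38 Å (0.25).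

The blind forecast that the transition state would be central does not hold: the two forming bonds have made 31% of their change in bond order at the transition state, on average: by that measure (under 40% early, over 60% late) it is early; where it lies on the way, in per cent of the stretch, is another measure.

How high is the barrier? The calculation gives a 25.0 kcal/mol barrier at ωB97M-V/def2-TZVP//B3LYP-D3(BJ)/def2-SVP in the gas phase, in electronic energy, above the complex of the two partners. The path's own figure is a 22.2 kcal/mol barrier at B3LYP-D3(BJ)/def2-SVP in the gas phase, in electronic energy, above the complex of the two partners. The blind forecast of 25.0 kcal/mol for the barrier in electronic energy above the complex of the two partners at B3LYP-D3(BJ)/def2-SVP in the gas phase proved 2.8 kcal/mol too high.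

Do C5-C11 and C8-C7 change together or one after the other? C5-C11 reaches half of its change at 47% of the stretch of the path in which the bonds change, and C8-C7 reaches half of its change at 59% of that stretch. The blind forecast that C5-C11 would change before C8-C7 along the path has the numbers leaning in its favour: they put C5-C11 ahead, though not by enough on every measure for a firm call.

And the shape of the path? The forecast that the path would run in one stage holds: the path has a single stage.

Then look again at C5-C11 and C8-C7: at 76% of the stretch of the path in which the bonds change, the electronic energy at B3LYP-D3(BJ)/def2-SVP in the gas phase is 3.1 kcal/mol below the complex of the two partners, with C5-C11 at 1.61 Å (bond order 0.90), C8-C7 at 1.96 Å (0.71).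

The point at 76% of that stretch is not the path's end: its energy stands 28.9 kcal/mol above the minimum at the product end of the path. The whole step comes to a -32.0 kcal/mol reaction energy at B3LYP-D3(BJ)/def2-SVP in the gas phase, in electronic energy, between the minima at the two ends of the path.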